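A: For the step `COC(=O)[C:6](C(C)=O)=[N+:5]=[N-:8].CCOC[C:9]#[CH:4]>>CCOC[C:9]1=[CH:4][N:8]=[N:5][C@@:6]1(C(C)=O)C(=O)OC`, how high is the barrier, and how far does that number differ from one level of theory to another?

B: Begin with the bonds. Two have to form: C6-C9 and N8-C4. No bond is drawn as breaking. C6-N5 drops to a single bond, and C9-C4 is a triple bond on the left and a double bond on the right. Now read the partners off the drawing. C6 carries the ester group and the acetyl group and is joined to N5, and N5 to N8; in the alkyne, C9 bears the ethoxymethyl group and C4 bears the hydrogen. The product holds a ring of five atoms: C6, N5, N8, C4 and C9. The step drawn here, read from left to right, is a 1,3-dipolar cycloaddition of a diazo compound to an alkyne. At the saddle point the reacting atoms form a ring of five atoms. That saddle point and the minima on both sides were optimised at B3LYP-D3(BJ)/def2-SVP, and every other level you will meet here is a single point on those structures.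

Two questions stay open. How high does each level place the saddle point above the starting molecules? And what does each level give for the reaction as a whole? Unless something else is named, an energy here is an electronic energy at B3LYP-D3(BJ)/def2-SVP in the gas phase and a barrier is counted from the separated molecules.

Start at the geometry's own level, where the calculation finds a barrier of 17.9 kcal/mol above the separated molecules, in electronic energy at B3LYP-D3(BJ)/def2-SVP in the gas phase. Keep the structures and take the first single point, which carries a barrier of 26.6 kcal/mol above the separated molecules, in electronic energy at B3LYP/6-31G(d)//B3LYP-D3(BJ)/def2-SVP in the gas phase. From the second single point comes a barrier of 16.0 kcal/mol above the separated molecules, in electronic energy at B3LYP-D3(BJ)/6-31G(d)//B3LYP-D3(BJ)/def2-SVP in the gas phase. The third has a barrier of 22.1 kcal/mol above the separated molecules, in electronic energy at M06-2X/6-31G(d)//B3LYP-D3(BJ)/def2-SVP in the gas phase. With the fourth you have a barrier of 22.1 kcal/mol above the separated molecules, in electronic energy at PBE0-D3(BJ)/def2-TZVP//B3LYP-D3(BJ)/def2-SVP in the gas phase. The last single point brings a barrier of 27.8 kcal/mol above the separated molecules, in electronic energy at ωB97X-D/def2-TZVP//B3LYP-D3(BJ)/def2-SVP in the gas phase.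

Now the reaction itself, from the two starting molecules to the ring product. The geometry's own level has a reaction energy of -44.0 kcal/mol between the separate, relaxed molecules of the two sides, in electronic energy at B3LYP-D3(BJ)/def2-SVP in the gas phase. The first two single points give a reaction energy of -35.6 kcal/mol between the separate, relaxed molecules of the two sides, in electronic energy at B3LYP/6-31G(d)//B3LYP-D3(BJ)/def2-SVP in the gas phase and a reaction energy of -46.2 kcal/mol between the separate, relaxed molecules of the two sides, in electronic energy at B3LYP-D3(BJ)/6-31G(d)//B3LYP-D3(BJ)/def2-SVP in the gas phase. The next two give a reaction energy of -46.7 kcal/mol between the separate, relaxed molecules of the two sides, in electronic energy at M06-2X/6-31G(d)//B3LYP-D3(BJ)/def2-SVP in the gas phase and a reaction energy of -44.0 kcal/mol between the separate, relaxed molecules of the two sides, in electronic energy at PBE0-D3(BJ)/def2-TZVP//B3LYP-D3(BJ)/def2-SVP in the gas phase. The last one gives a reaction energy of -40.1 kcal/mol between the separate, relaxed molecules of the two sides, in electronic energy at ωB97X-D/def2-TZVP//B3LYP-D3(BJ)/def2-SVP in the gas phase.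

How far, then, does each single point stand from the geometry's own level? Go through them in the same order. For the first, set against B3LYP-D3(BJ)/def2-SVP, B3LYP/6-31G(d)//B3LYP-D3(BJ)/def2-SVP raises the barrier, counted from the separated molecules, by 8.7 kcal/mol; both barriers are in electronic energy in the gas phase. For the second, set against B3LYP-D3(BJ)/def2-SVP, B3LYP-D3(BJ)/6-31G(d)//B3LYP-D3(BJ)/def2-SVP lowers the barrier, counted from the separated molecules, by 1.9 kcal/mol; both barriers are in electronic energy in the gas phase. For the third, set against B3LYP-D3(BJ)/def2-SVP, M06-2X/6-31G(d)//B3LYP-D3(BJ)/def2-SVP raises the barrier, counted from the separated molecules, by 4.2 kcal/mol; both barriers are in electronic energy in the gas phase. For the fourth, set against B3LYP-D3(BJ)/def2-SVP, PBE0-D3(BJ)/def2-TZVP//B3LYP-D3(BJ)/def2-SVP raises the barrier, counted from the separated molecules, by 4.2 kcal/mol; both barriers are in electronic energy in the gas phase. And for the last, set against B3LYP-D3(BJ)/def2-SVP, ωB97X-D/def2-TZVP//B3LYP-D3(BJ)/def2-SVP raises the barrier, counted from the separated molecules, by 9.9 kcal/mol; both barriers are in electronic energy in the gas phase.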